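`CCC[C:4](=O)[O:3]/[CH:1]=[CH:8]\[CH:6]=[N:2]\C`

The bonds to look at are N2-C4 and O3-C4, both in the drawing `CCC[C:4](=O)[O:3]/[CH:1]=[CH:8]\[CH:6]=[N:2]\C>>CCC[C:4](=O)[N:2](C)/[CH:6]=[CH:8]\[CH:1]=[O:3]`.

The step drawn here, read from left to right, is a 1,5-shift of an acyl group from oxygen to nitrogen.

The left side is one open-chain molecule holding an ester group and an imine. C4 is the ester's carbonyl carbon; it carries the carbonyl oxygen and a propyl chain, and its single bond to O3 ties the butanoyl group to the chain O3, C1, C8, C6, N2. That chain ends at N2, the imine nitrogen, which carries a methyl group. The right side is an isomer of it, again a single molecule, holding a tertiary amide group and an aldehyde. N2-C4 is the new bond, and N2 now carries the butanoyl group next to its methyl group. O3-C4 is lost, which leaves O3 as the aldehyde oxygen on C1. Along the chain the drawn double bonds trade places: C1-O3 rises to a double bond, C8-C1 drops to a single bond, C6-C8 rises to a double bond, and N2-C6 drops to a single bond. On the left, O3 and C6 are drawn cis across the C8-C1 double bond; on the right, N2 and C1 are drawn cis across the C6-C8 double bond.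

In this class one molecule becomes another; the two reaction energies told here are taken between the reactant and the product, each at its lowest located minimum, as the product side's energy less the reactant side's; geometries, harmonic frequencies and energies are all computed at B3LYP-D3(BJ)/def2-SVP in the gas phase; 298.15 K, every species an ideal gas at 1 atm. For this step the calculation gives a reaction energy of -7.7 kcal/mol in electronic energy and of -6.2 kcal/mol in free energy: its correction is +1.5 kcal/mol. By itself the entropy term is +0.8 kcal/mol: no molecule is gained or lost, so little free motion is traded for vibration or back; zero-point energy and thermal enthalpy make up the other +0.7 kcal/mol of the correction. Whatever the class, over 14,077 computed steps in which one molecule becomes another, the largest with 26 non-hydrogen atoms, the middle one of the corrections is 0.0 kcal/mol; four in five stay between -1.7 kcal/mol and +2.8 kcal/mol; so a step of no known class is estimated by its electronic reaction energy unchanged, with 2.8 kcal/mol as the margin. In this class by itself 156 steps are counted: a median correction of +1.4 kcal/mol, with four in five from +0.5 kcal/mol to +2.4 kcal/mol; the step told here stands inside that range. The finer rule puts the reaction energy in free energy of a further step of the class at its electronic reaction energy plus 1.4 kcal/mol, margin 1.0 kcal/mol, as far as that range reaches from the median; the two margins come from how far the corrections scatter; the error of the level itself is in neither. On this step the coarser rule adds nothing: -7.7 kcal/mol against -6.2 kcal/mol computed, 1.5 kcal/mol apart, inside the coarser rule's margin of 2.8 kcal/mol. The class's rule, worked likewise: -7.7 kcal/mol plus 1.4 kcal/mol gives -6.3 kcal/mol, 0.1 kcal/mol from the computed -6.2 kcal/mol, inside the class's margin of 1.0 kcal/mol; of the two the class's rule lands nearer.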